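Let us read the drawing of `C[CH2:8]CC(O)(O)[C:3](N)=[O:6]` before anything else. C8 is a methylene carbon of the propyl chain: it bears a methyl group on one side and a further methylene on the other, and H8 is one of its hydrogens. That second methylene is bonded to a carbon with two hydroxyl groups, and this carbon in turn is bonded to C3. C3 is the carbonyl carbon of a primary amide, with the amino group on it and O6 as its doubly bonded oxygen.

Now the product, `C[CH:8]1CC(O)(O)[C:3]1(N)[OH:6]`. The bond C8-C3 forms, and with the two carbons in between we count a ring of four carbons. The bond O6-H8 forms, so the carbonyl oxygen is now a hydroxyl group. The bond C8-H8 breaks. The bond C3-O6 drops to a single bond. The four reacting atoms, C8, H8, O6 and C3, themselves make up a ring of four at the saddle point.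

What would one expect from this alone? The forecaster reasoned that a four-centre hydrogen transfer with carbon-carbon bond formation should be costly. It reasoned that the hydrogen would have to sit in a sharply bent arrangement between carbon and oxygen. The forecaster judged the carbon-hydrogen bond to be strong and unactivated, since it thought the two alkyl neighbours would stabilise little. It argued that the small ring in the product should add to the cost, and that the amino lone pair would make the carbonyl carbon a poorer partner for the new carbon-carbon bond. On geometry, the forecaster expected the hydrogen to be largely handed over to oxygen at the saddle point. It expected the ring-closing bond to remain long there, because it thought the carbonyl pi bond would only be beginning to uncouple.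

Now we look at the saddle point itself. The calculation gives C8-C3 at 2.45 Å and O6-H8 at 1.06 Å and C8-H8 at 1.78 Å at the transition state. On the ring-closing distance: the forecast of 2.20 Å for C8-C3 came out 0.25 Å too short. On the hydrogen's distance from oxygen: the forecast of 1.35 Å for O6-H8 came out 0.29 Å too long.

Distances are one thing; how far has each bond come? A word on terms: by bond order is meant the Wiberg bond order in the IAO basis, by charge the IAO charge, at B3LYP-D3(BJ)/def2-SVP on the data set's geometries. On the two forming bonds: C8-C3 stands at 24% of its change in bond order at the transition state, and O6-H8 stands at 70% of its change in bond order. For the breaking bond, C8-H8 stands at 78% of its change in bond order. On which forming bond is further along: the blind forecast that O6-H8 would be further along than C8-C3 at the transition state holds: O6-H8 is further along than C8-C3 at the transition state. The carbonyl bond at this geometry has a bond order of 1.18 for C3-O6 at the transition state. The carbonyl pi bond has thus uncoupled further than the forecaster expected. Where does the charge sit in the ring of four? The calculation gives C8 with a charge of -0.45 e and H8 with a charge of 0.33 e. Across the ring it gives O6 with a charge of -0.51 e and C3 with a charge of 0.41 e. As a measure of how evenly the bonds change, we have a synchronicity of 0.71 at the transition state. On the average, the three forming and breaking bonds have made 57% of their change in bond order on average at the transition state, and this is a central transition state.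

Only now do we ask how high this is. A convention for that: unless something else is named, an energy here is an electronic energy at B3LYP-D3/TZVP in the gas phase, and a barrier is counted from the reactant as the data set optimised it on its own. The energies are the RGD1 data set's own, at B3LYP-D3/TZVP; the set assigned the saddle point to this reaction with a trained classifier and reports no path followed from it at a DFT level; bond orders and charges are ours, at B3LYP-D3(BJ)/def2-SVP on the data set's geometries. For the forward direction the calculation gives a barrier of 88.5 kcal/mol in electronic energy at B3LYP-D3/TZVP in the gas phase (above the reactant as the data set optimised it on its own). On that height: the blind forecast of 75.0 kcal/mol for the barrier in electronic energy at B3LYP-D3/TZVP in the gas phase (above the reactant as the data set optimised it on its own) came out 13.5 kcal/mol too low. Setting the two sides next to each other, the calculation gives a reaction energy of 29.5 kcal/mol in electronic energy at B3LYP-D3/TZVP in the gas phase (between the molecules of the two sides, each as the data set optimised it on its own). For the way back, opening the ring again, it gives a reverse barrier of 59.0 kcal/mol in electronic energy at B3LYP-D3/TZVP in the gas phase (above the product as the data set optimised it on its own).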